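`CC[c:5]1[n:2][n:11][cH:7][n:6][n:8]1.C[C:10]#[CH:1]>>CC[C@:5]12[N:2]=[N:11][C@H:7]([N:6]=[N:8]1)[C:10](C)=[CH:1]2`

`CC[c:5]1[n:2][n:11][cH:7][n:6][n:8]1.[CH:1]#[CH:10]>>CC[C@@:5]12[N:2]=[N:11][C@@H:7]([N:6]=[N:8]1)[CH:10]=[CH:1]2`

One class holds both reactions shown: taken from left to right as drawn, either one is a Diels-Alder reaction of an azine with an alkyne.

The methyl member has a methyl group on C10 at the position where the hydrogen member has a hydrogen atom. Two molecules stand on the left-hand side of each reaction. One, common to both members, is a six-membered ring running C5, N2, N11, C7, N6, N8, with an ethyl group on C5 and a hydrogen atom on C7. The other is an alkyne with the triple bond C1-C10: propyne in the methyl member, ethyne in the hydrogen member. One molecule stands on the right-hand side, a bicyclic structure with C5 and C7 as bridgeheads, linked through three bridges: N2-N11, N8-N6 and C1-C10. Two bonds form in each reaction, C5-C1 and C7-C10, and as drawn none breaks. C1-C10, a triple bond on the left-hand side, is a double bond on the right-hand side. N2-N11 and N8-N6 rise to double bonds, and C5-N2, C5-N8, N6-C7 and N11-C7 drop to single bonds. The methyl group sits directly on C10, an atom whose bonds change, on both sides: on the left-hand side at the triple bond, on the right-hand side at the double bond, with C7 as a new neighbour of C10.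

The four numbers rest on the structures optimised in the gas phase; right-hand side less left-hand side, taken between the separate, relaxed molecules of the two sides: that is either member's reaction energy; a difference of 1.0 kcal/mol or less is too close to call; above that, the lower reaction energy is the more negative or less positive one; neither the kind of energy nor the level changes: each number is an electronic reaction energy at B3LYP-D3(BJ)/def2-SVP. In the gas phase the reaction energy of the methyl member is -39.4 kcal/mol and that of the hydrogen member -42.0 kcal/mol; the two differ by 2.6 kcal/mol, with the hydrogen member the lower. The methyl member has a reaction energy of -37.3 kcal/mol in a conductor-like polarizable continuum model of toluene, the hydrogen member one of -39.7 kcal/mol, so that the hydrogen member lies 2.4 kcal/mol lower. The hydrogen member's reaction energy less the methyl member's equals the energy of an exchange on paper, in which the hydrogen member's reaction runs forwards and the methyl member's backwards. The methyl member's reaction energy shifts by +2.1 kcal/mol between the gas phase and the conductor-like model of toluene; the hydrogen member's shifts by +2.3 kcal/mol; that takes the difference from -2.6 kcal/mol to -2.4 kcal/mol: a change of 0.2 kcal/mol. The count for this class covers 100 pairs built from 84 reactions: 0.2 kcal/mol is the median size of a difference's change, 1.9 kcal/mol that of a reaction energy's shift; in eight pairs out of ten the change is 0.4 kcal/mol or less; 82 pairs can be ranked in the gas phase, and in the conductor-like model of toluene the ranking is unchanged in 78, reversed in none and lost, as too close, in 4; the pairs counted for the class include this pair. For one more pair from the class, estimate the difference in the conductor-like model of toluene by the one in the gas phase; eight times out of ten the two lie within 0.4 kcal/mol; in 78 of the 82 ranked pairs the lower member stays the same; a difference changes by 0.2 kcal/mol in the median, a reaction energy on its own shifts by 1.9 kcal/mol: at least twice as much; what is measured is the change of medium, not the error of the continuum model. In this pair the difference changes by 0.2 kcal/mol, within the rule's 0.4 kcal/mol; in the gas phase as in the conductor-like model of toluene, the lower reaction energy belongs to the hydrogen member.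

How often such an estimate holds was counted on some computed cases of the class; for further cases it may hold less often.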